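`CCC(=O)[C:2]1=[CH:6][O:3][C:1]1(C)C>>CCC(=O)[C:2]([CH:6]=[O:3])=[C:1](C)C`

`C[C:1]1(C)[O:3][CH:6]=[C:2]1C(F)(F)F>>C[C:1](C)=[C:2](C(F)(F)F)[CH:6]=[O:3]`

As drawn, from left to right, either reaction is a four-electron ring opening of a 2H-oxete.

One swap separates the two structures: the propanoyl member has a propanoyl group on C2, attached through its carbonyl carbon, and the trifluoromethyl member has a trifluoromethyl group on that same atom. The rest is identical. Each reactant is a four-membered ring with one oxygen in it. Going round the ring: C1, which carries two methyl groups; O3; C6, which carries one hydrogen; C2, double-bonded to C6 and singly bonded to C1.

The bond changes are the same in both reactions. O3-C1 breaks and the ring opens. No new pair of atoms becomes bonded. O3-C6 rises to a double bond, C2-C1 rises to a double bond, and C6-C2 drops to a single bond.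

The changed group stands on C2, which keeps all its neighbours, has two of its bonds change order, and is directly bonded to C1, one end of the breaking bond.

Each product has no ring: C6 and O3 form an aldehyde group on C2, and C2 is double-bonded to C1, which keeps its two methyl groups. In the propanoyl member's product, C2 carries the aldehyde group and the propanoyl group, a ketone; in the trifluoromethyl member's product, it carries the aldehyde group and the trifluoromethyl group.

Each structure is the one optimised at B3LYP-D3(BJ)/def2-SVP, whatever the level of its energy; both members' barriers are counted from the reactant at its lowest located minimum; two barriers that lie 1.0 kcal/mol or less apart count as too close to call; the numbers compared are electronic energies in the gas phase.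

The propanoyl member's barrier stands at 19.7 kcal/mol and the trifluoromethyl member's at 23.0 kcal/mol at B3LYP-D3(BJ)/def2-SVP; the gap is 3.3 kcal/mol, and the lower barrier is the propanoyl member's.

At B3LYP-D3(BJ)/def2-TZVP one finds a barrier of 18.2 kcal/mol for the propanoyl member and of 21.3 kcal/mol for the trifluoromethyl member; the propanoyl member's is the lower by 3.1 kcal/mol.

With the change of level the propanoyl member's barrier moves by -1.5 kcal/mol and the trifluoromethyl member's by -1.7 kcal/mol; the gap between the two, counted as the trifluoromethyl member's barrier less the propanoyl member's, changes from +3.3 kcal/mol to +3.1 kcal/mol, by 0.2 kcal/mol.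

For the 368 pairs counted in this class, which 264 reactions make up, the sizes of the moves have these medians: 1.8 kcal/mol for a barrier, 0.3 kcal/mol for a gap; for eight of ten gaps the move is 0.6 kcal/mol or less; of the 296 pairs whose gap is called at B3LYP-D3(BJ)/def2-SVP, the order at B3LYP-D3(BJ)/def2-TZVP is the same in 291, the reverse in none and too close to call in 5; this pair is among those counted.

For a further pair of this class, what the gap is at B3LYP-D3(BJ)/def2-SVP serves as the estimate at B3LYP-D3(BJ)/def2-TZVP, and eight of ten stay within 0.6 kcal/mol of that; against a gap's 0.3 kcal/mol, a barrier's own median move is 1.8 kcal/mol: twice as much or more; none of these numbers says how accurate either level is.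

This pair's gap moves by 0.2 kcal/mol, within the allowance of 0.6 kcal/mol; the propanoyl member has the lower barrier at B3LYP-D3(BJ)/def2-SVP and at B3LYP-D3(BJ)/def2-TZVP alike: the order holds.

How often such an estimate holds was counted on some computed cases of the class; for further cases it may hold less often.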